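Question: for the fragmentation of `CN(C)N(C)NCC(=O)O` into `[CH2-]/[NH+]=N/C` and `CN(C)C(=O)O`, how high is the barrier, how long are the two breaking bonds at the saddle point, and where on the path does the saddle point lie?

The forecaster could see the drawn structures, the list of bonds that change, and the method that was going to be applied. It could see no energy, no length and no bond order. The labelled reaction is `C[N:6]([N:2](C)C)[NH:5][CH2:3][C:9](=O)O>>C/[N:6]=[NH+:5]/[CH2-:3].C[N:2](C)[C:9](=O)O`. As drawn, the carboxyl carbon C9 is attached to the methylene carbon C3 in the reactant and to the dimethylamino nitrogen N2 in the product. The bond N2-C9 forms. The bond C3-C9 breaks, and so does N6-N2. The reacting atoms C9, C3, N5, N6 and N2 make up a ring of five atoms at the transition state. One product carries a formal negative charge on C3 and a formal positive charge on N5.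

The forecaster reasoned that a fragment with separated charges would be costly without any surrounding medium. It thought that the other product could not make up for the sigma bonds that are given up. The forecaster concluded that the step would run against the energy, and that the transition state should therefore look like the products. It expected the carbon-carbon bond to be strongly stretched there, and it expected the nitrogen-nitrogen bond to be stretched somewhat less than that. The forecaster argued that several bonds changing at once in a small cyclic array, with a carbanion centre being created, should make the climb costly. It guessed a barrier approaching the strength of the weakest bond that is given up.

Now the calculation, beginning with geometry. The carbon-carbon bond starts with C3-C9 measuring 1.54 Å at the reactant end of the path. The optimised saddle point has C3-C9 measuring 1.66 Å at the transition state. On this distance, the forecast of 2.05 Å for C3-C9 came out 0.39 Å too long. The nitrogen-nitrogen bond is the next to ask about. It starts with N6-N2 measuring 1.42 Å at the reactant end of the path, and the saddle point shows N6-N2 measuring 2.34 Å at the transition state. The forecast of 1.95 Å for N6-N2 came out 0.39 Å too short. The new bond has N2-C9 measuring 1.51 Å, against N2-C9 measuring 1.37 Å at the product end of the path.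

What moves at the top of the path? The saddle point has a single imaginary frequency of 173i cm-1, and of the stretching of the three forming and breaking bonds in the imaginary mode, N6-N2 makes up 77%.

For the energy a convention is needed: energies are given in electronic energy at ωB97M-V/def2-TZVP//B3LYP-D3(BJ)/def2-SVP in the gas phase, unless something else is named, and a barrier is counted from the minimum at the reactant end of the path. The climb comes out as a barrier of 43.1 kcal/mol in electronic energy above the minimum at the reactant end of the path at ωB97M-V/def2-TZVP//B3LYP-D3(BJ)/def2-SVP in the gas phase. As to that height, the blind forecast of 52.0 kcal/mol for the barrier in electronic energy above the minimum at the reactant end of the path at ωB97M-V/def2-TZVP//B3LYP-D3(BJ)/def2-SVP in the gas phase came out 8.9 kcal/mol too high. The two ends of the path are separated by a reaction energy of 6.3 kcal/mol in electronic energy between the minima at the two ends of the path at ωB97M-V/def2-TZVP//B3LYP-D3(BJ)/def2-SVP in the gas phase.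

There remains the place of the saddle point on the path, which is judged by how much each bond has changed. A word on the terms: by bond order is meant the Wiberg bond order in the IAO basis, by charge the IAO charge, at B3LYP-D3(BJ)/def2-SVP. For the nitrogen-nitrogen bond, N6-N2 stands at 74% of its change in bond order at the transition state, and for the new bond, N2-C9 stands at 72% of its change in bond order. For the carbon-carbon bond, C3-C9 stands at 20% of its change in bond order. In bond orders, the bond order of N6-N2 at the transition state, 0.26, is smaller than that of C3-C9, 0.75. As for the sequence, along the path C3-C9 lags behind N6-N2, and the path runs in two stages through a single transition state, with no minimum between them. Over the set, the three forming and breaking bonds have made 55% of their change in bond order on average at the transition state. Regarding position, the blind forecast that the transition state would be late does not hold: the saddle point is central.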